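At the reactant end of the path, before any bond has started to change, the molecule is a cyclopentadiene ring that carries two formyl groups and a methyl group. The change is drawn as `C[C@:2]1([CH:6]=O)[CH:3]=[CH:7][CH:9]=[C:4]1C=O>>C[C:2]1=[C:4](C=O)[CH:9]=[CH:7][C@@H:3]1[CH:6]=O`. As drawn, from left to right, this step is a [1,5]-sigmatropic shift of an acyl group around a cyclopentadiene ring.

The reactant, `C[C@:2]1([CH:6]=O)[CH:3]=[CH:7][CH:9]=[C:4]1C=O`, has a ring of five carbon atoms, which runs C2, C3, C7, C9, C4 and back to C2. Double bonds are drawn between C3 and C7 and between C9 and C4, and a single bond joins C7 to C9. C2 is the ring atom with no double bond. It bears the methyl group and a formyl group whose carbon is C6. C4 bears the second formyl group, and C3, C7 and C9 each bear a hydrogen.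

The product, `C[C:2]1=[C:4](C=O)[CH:9]=[CH:7][C@@H:3]1[CH:6]=O`, again has a ring of five carbon atoms. Here C3 is the ring atom with no double bond, and it bears a hydrogen and the formyl group of C6. C2 still bears the methyl group, and C4 still bears its formyl group. C2 and C4 are now joined by a double bond, and C7 and C9 by the other one.

The moving group is thus the formyl group of C6, attached through its carbon, and it passes between two ring atoms that are directly bonded to each other. C6-C2 breaks and C6-C3 forms in the same step. The carbon-oxygen double bond of the moving group is drawn alike on both sides. Four ring bonds change order as drawn: C2-C4 rises to a double bond, C7-C9 rises to a double bond, C3-C7 drops to a single bond and C9-C4 drops to a single bond.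

At the reacting atoms, the atom that gives up the group, C2, bears the methyl group and stands next to C4, the ring atom with the second formyl group. The atom that receives the group, C3, bears a hydrogen, and its other ring neighbour, C7, bears a hydrogen too. As drawn, C2 is a stereocentre in the reactant and C3 is a stereocentre in the product.

Counted from the minimum at the reactant end of the path, the energies are electronic, at B3LYP-D3(BJ)/def2-SVP in the gas phase; how far a bond has come is measured by the share made of its change in Wiberg bond order from end to end of the path. The step has a barrier of 14.5 kcal/mol and a reaction energy of +1.8 kcal/mol. At the saddle point C6-C3 measures 1.89 Å (bond order 0.44) and C6-C2 measures 1.91 Å (bond order 0.40). 52%: so far, on the mean, the two forming and breaking bonds have come at the saddle point; over 97 steps of the class, computed alike, the median is 50%, and the middle eight tenths run from 48% to 52%: this step lies at the upper edge of that span, within a point of its end. Cut in two at their median reaction energy, -1.7 kcal/mol, these steps stand so: the half with the lower reaction energies has its saddle points at a median of 49%, the other half at 50%: within a point of each other: in this class the two halves do not part; this step is of the half with the higher reaction energies. Beside two other classes computed alike, from the most downhill on, each with its median reaction energy and the median of how far the bonds have come at its saddle points: 449 steps of the kind a 1,3-dipolar cycloaddition of a sulfine (a thiocarbonyl oxide) to an alkene: -32.0 kcal/mol, 37%; 327 steps of the kind a retro-Diels-Alder loss of dinitrogen from a 3,6-dihydropyridazine to a diene: -31.5 kcal/mol, 39%; this step's own class, 97 steps: -1.7 kcal/mol, 50%. On a next step of this step's class allow for 2 points to either side of the class's median: eight of ten or more of its steps lie within that. At the more reliable ωB97M-V/def2-TZVP the median reaction energy for the 1,3-dipolar cycloaddition of a sulfine to an alkene would be about -28 kcal/mol in place of -32.0 kcal/mol.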